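`Br[C:4]#[N+:2][O-:9].CC(=O)C1=CC(=O)[CH:5]=[CH:6]C1=O`

The ring to watch holds five atoms, C4, N2, O9, C6 and C5, and here is the reaction as drawn: `Br[C:4]#[N+:2][O-:9].CC(=O)C1=CC(=O)[CH:5]=[CH:6]C1=O>>CC(=O)C1=CC(=O)[C@@H:5]2[C:4](Br)=[N:2][O:9][C@@H:6]2C1=O`. The step drawn here, read from left to right, is a 1,3-dipolar cycloaddition of a nitrile oxide to an alkene.

What stands on the left? Two molecules. One is bromonitrile oxide, drawn with a triple bond C4-N2, a positive formal charge on N2 and a negative formal charge on O9. The other is a quinone, a six-membered ring with two ring carbonyl groups and an acetyl group, and you will find its reacting double bond at C5-C6, the ring double bond whose carbons each hold a hydrogen.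

And on the right? You have one molecule, in which a new five-membered ring is fused to the six-membered ring, the two rings sharing C5-C6.

Which bonds are new? C4-C5 forms, joining the carbon of the nitrile oxide to one alkene carbon, and O9-C6 forms, joining its oxygen to the other. What is gone? C4-N2 drops to a double bond, C5-C6 drops to a single bond, and the two formal charges have disappeared from the drawing.

What sits at the reacting atoms? Bromine sits on C4. A ring carbonyl group sits on each of C5 and C6, and the acetyl group stands on the ring carbon next to the carbonyl at C6, so the two ends of C5-C6 differ. In the product, C5 and C6 are both drawn as stereocentres.

Throughout this class two molecules become one; each reaction energy is the difference between the separate, relaxed molecules of the two sides: what the product side has, less what the reactant side has; the geometries, the harmonic frequencies and the energies all come from one level, B3LYP-D3(BJ)/def2-SVP in the gas phase; free energies are for ideal gases at 298.15 K, each species at 1 atm. For this step the calculation gives a reaction energy of -40.1 kcal/mol in electronic energy and of -24.1 kcal/mol in free energy: its correction is +16.0 kcal/mol. By itself the entropy term is +14.4 kcal/mol: of two molecules' translation and rotation only one molecule's is left in the product; beside the entropy term stands +1.6 kcal/mol of zero-point energy and thermal enthalpy. Across all classes, over 22,021 computed steps in which two molecules become one (none larger than 28 non-hydrogen atoms), the median correction is +18.1 kcal/mol, four in five from +16.1 kcal/mol to +19.7 kcal/mol; a step of an unknown class can go by this: add 18.1 kcal/mol to its electronic reaction energy, give or take 2.0 kcal/mol. That count is mostly of cycloadditions, though, and a whole class of any kind can lie outside its margin, often at about 15 kcal/mol. Among 1,539 counted steps of this class the median correction is +17.3 kcal/mol; +15.4 kcal/mol to +18.5 kcal/mol holds four in five; the step told here stands inside that range. With the class known, add 17.3 kcal/mol to a further step's electronic reaction energy to get the one in free energy, with a margin of 1.9 kcal/mol, that range's farthest reach from its median; a margin here is on the correction alone, not on the reaction energy's own accuracy. Here the rule by the count of molecules yields -22.0 kcal/mol and the calculation -24.1 kcal/mol: a gap of 2.1 kcal/mol, outside that rule's margin of 2.0 kcal/mol. With the class's median instead, -40.1 kcal/mol plus 17.3 kcal/mol makes -22.8 kcal/mol, 1.3 kcal/mol away from the computed -24.1 kcal/mol, inside the class's margin of 1.9 kcal/mol; here the class's rule comes nearer. This step's electronic reaction energy is better taken from ωB97M-V/def2-TZVP, which on the same geometries gives -48.6 kcal/mol.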